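What happens when this open chain closes into two rings, and how high is the barrier?

Let us read the drawing before anything else: `FC(F)[C:9](/[CH:1]=[CH:2]/CCC[CH:3]=[CH2:7])=[CH2:4]>>FC(F)[C:9]1=[CH:1][C@H:2]2CCC[C@@H:3]2[CH2:7][CH2:4]1`. C9 carries the difluoromethyl group and has a double bond to the methylene end C4. C9 is also joined to C1, and C1 has a double bond to C2. C2 bears a chain of three methylene groups that runs to C3, and C3 has a double bond to the methylene end C7.

Two bonds form: C2-C3 and C4-C7. C1-C9 rises to a double bond, while C2-C1, C9-C4 and C3-C7 each drops to a single bond. The new skeleton holds a six-membered ring fused to a five-membered ring. As drawn, from left to right, this step is an intramolecular Diels-Alder reaction. The calculation follows the path with the trans ring fusion.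

From these structures one would expect a single cyclic transition state for both new bonds, and the forecaster reasoned that the path would run in one stage. The forecaster expected C2-C3 to change before C4-C7 because the tether would already hold C2 and C3 close together. The forecaster reasoned that the tether would help this unactivated pair and that forcing the trans fusion would cost energy. It inferred a barrier height from that balance. The forecaster expected a central transition state, neither reactant-like nor product-like.

Now let us walk along the path. Energies are given in electronic energy at B3LYP-D3(BJ)/def2-SVP in the gas phase and a barrier is counted from the minimum at the reactant end of the path, unless something else is named. By bond order is meant the Wiberg bond order in the IAO basis, by charge the IAO charge.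

Take the two forming bonds, C2-C3 and C4-C7: once 4% of the stretch of the path in which the bonds change lies behind, the electronic energy at B3LYP-D3(BJ)/def2-SVP in the gas phase has come to 9.4 kcal/mol above the minimum at the reactant end of the path; C2-C3 measures 2.63 Å (bond order 0.06), C4-C7 measures 2.71 Å (0.07).

Where does the transition state lie? The transition state is reached at 44% of the stretch of the path in which the bonds change. The blind forecast that the transition state would be central does not hold: judged by how far the bond changes have come at the transition state, 35% on average (under 40% early, over 60% late), the transition state is early; the per cent of the stretch says where it lies on the way, which is another measure.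

How high is the climb? The calculation gives a 22.8 kcal/mol barrier above the minimum at the reactant end of the path, in electronic energy at ωB97M-V/def2-TZVP//B3LYP-D3(BJ)/def2-SVP in the gas phase, alongside an 18.3 kcal/mol barrier above the minimum at the reactant end of the path, in electronic energy at B3LYP-D3(BJ)/def2-SVP in the gas phase. The blind forecast of 23.0 kcal/mol for the barrier in electronic energy above the minimum at the reactant end of the path at B3LYP-D3(BJ)/def2-SVP in the gas phase proved 4.7 kcal/mol too high.

As to the sequence, the blind forecast that C2-C3 would change before C4-C7 along the path gets no firm call: the numbers point both ways, with C2-C3 the shorter of the two near the start of the stretch and C4-C7 ahead in both length and bond order near its end. The forecast that the path would run in one stage holds: along the path the bonds change in one stage.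

Stay with C2-C3 and C4-C7: once 95% of the stretch of the path in which the bonds change lies behind, the electronic energy at B3LYP-D3(BJ)/def2-SVP in the gas phase has come to 21.4 kcal/mol below the minimum at the reactant end of the path; C2-C3 measures 1.71 Å (bond order 0.89), C4-C7 measures 1.65 Å (0.96). At 95% of that stretch the path is not yet at its end: the energy there lies 17.4 kcal/mol above the minimum at the product end of the path. The step as a whole has a -38.8 kcal/mol reaction energy between the minima at the two ends of the path, in electronic energy at B3LYP-D3(BJ)/def2-SVP in the gas phase.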